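What happens to the barrier of this rearrangement when a second level of theory is applied to the same geometries, and what should I allow for on the next step of its kind?

Begin with the drawing and read off what sits on the reacting atoms: `CS(=O)(=O)[CH-:4][S@@+:9](C)[CH2:3][CH:7]=[CH2:6]>>CS(=O)(=O)[C@@H:4]([CH2:6][CH:7]=[CH2:3])[S:9]C`. As drawn, from left to right, this step is a [2,3]-sigmatropic rearrangement of an allylic sulfonium or ammonium ylide.

In the reactant, C4 carries a single hydrogen and the formal negative charge. It also bears a methylsulfonyl group, and its remaining bond runs to S9. S9 carries the formal positive charge, so the two opposite charges stand on neighbouring atoms. S9 holds three carbons, namely C4, a methyl group and C3, and the drawing gives it a defined configuration. C3 is a methylene carbon joined to C7. C7 bears one hydrogen and a double bond to C6, a methylene end. C3, C7 and C6 therefore form an allyl chain attached to sulfur through C3, with C6 as its terminal carbon.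

Now the bonds that change. C6-C4 forms, joining the terminal carbon of the allyl chain to the carbon that carries the negative charge. C3-S9 breaks, which detaches the chain from sulfur at its original point of attachment. C7-C3 rises to a double bond, and C6-C7 drops to a single bond. S9 keeps its bonds to C4 and to its methyl group.

What is new in the product is the carbon-carbon bond at C4, which now bears hydrogen, the methylsulfonyl group, S9 and C6, and is drawn with a defined configuration. S9 is neutral and holds two carbons, and no formal charge remains.

Counted from the reactant at its lowest located minimum: electronic energies, gas phase, geometries from B3LYP-D3(BJ)/def2-SVP throughout. The barrier of this step: 8.7 kcal/mol at B3LYP-D3(BJ)/def2-SVP; 13.1 kcal/mol at ωB97M-V/def2-TZVP; the move, +4.4 kcal/mol. The 31 steps of its class computed alike show +6.3 kcal/mol in the median for that change, eight of ten between +4.0 kcal/mol and +8.8 kcal/mol: this step lies inside that span. A next step of this class computed alike: its barrier at B3LYP-D3(BJ)/def2-SVP plus the class's median, give or take 2.5 kcal/mol, is what to expect at ωB97M-V/def2-TZVP: it held in eight of ten or more of these steps. On this step itself 8.7 kcal/mol with the median added gives 15.0 kcal/mol, 1.9 kcal/mol from the 13.1 kcal/mol at ωB97M-V/def2-TZVP: within that allowance; without the median added the miss is 4.4 kcal/mol; this step is one of the 31 steps counted.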